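`[O:1]=[C:4]([NH:7][c:6]1[cH:2]ccnc1C(=O)Nc1sccn1)[C:3]1=CCCCC1`

The nitrogen N7 carries H7 and the pyridine carbon C6, and the carbonyl carbon C4 carries O1 and the cyclohexene carbon C3. On one side of C6 lies the ring carbon C2; on the other lies a ring carbon bearing a carboxamide that leads to a thiazole ring. The molecule is `[O:1]=[C:4]([NH:7][c:6]1[cH:2]ccnc1C(=O)Nc1sccn1)[C:3]1=CCCCC1`. The moving part is C4-N7, with the pyridine ring and the cyclohexene ring riding on its two ends, and no bond forms or breaks. The motion is a rotation about the bond from carbon to nitrogen in an N-aryl amide. In the first minimum C6 stands on the side of O1, and in the second minimum H7 does. The energies and structures were taken from the neural network potential OrbMol v2.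

The forecaster read the start as the usual arrangement, with the acyl group lying flat against the pyridine, O1 in weak contact with the ring hydrogen beside C6, and H7 held by a hydrogen bond to the carbonyl of the neighbouring carboxamide. Turning about C4-N7, the forecaster reasoned, broke the overlap between the nitrogen lone pair and the carbonyl, yet this seemed cheaper than in a simple alkyl amide. The lone pair was already shared with an electron-poor pyridine bearing a carbonyl substituent, and the double bond of the cyclohexene donated into C4, which eased the demand of the carbonyl on nitrogen. Against this, the forecaster counted the partial loss of the hydrogen bond as nitrogen pyramidalised at the transition state, along with the lost contact between O1 and the ring hydrogen. The barrier was accordingly placed somewhat below that of ordinary amides. At the end, the forecaster pictured the cyclohexene ring pressed against the aryl ring near the hydrogen on the side of C2, with some twisting forced, the contact of O1 gone and the hydrogen bond of H7 largely kept, and placed that form clearly above the start. At the transition state, C4-N7 was taken to lose its partial double-bond character and to stretch.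

Gas-phase electronic energy is meant, measured from the starting form, except where stated. The rotation crosses a barrier of 15.8 kcal/mol in electronic energy. A single starting conformer underlies the barrier. On the barrier in electronic energy the forecaster said 17.0 kcal/mol, which is 1.2 kcal/mol too high. The same crossing carries a barrier of 15.0 kcal/mol in free energy at 298 K, Grimme's treatment of low modes. Counted from the start, the final form is 8.4 kcal/mol higher in electronic energy. The forecast of 6.5 kcal/mol for end minus start in electronic energy proved 1.9 kcal/mol too low. The profile also holds 7.4 kcal/mol in electronic energy for the reverse step. In free energy at 298 K the end lies at 7.9 kcal/mol against the start.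

C4-N7 is 1.38 Å in the first minimum, 1.44 Å in the transition state and 1.39 Å in the second minimum. The guess of 1.44 Å for the axis at the saddle point met the computed value. The torsion angle O1-C4-N7-H7 moves from about 180° through 76° in the transition state to about 20°. At the transition state the torsion O1-C4-N7-C6 comes to -73°; it is about 0° in the first minimum and about -160° in the second minimum. At the transition state both groups on N7 lean toward O1, one on each face of the carbonyl plane. The sum of the three bond angles at N7 moves from 360° through about 355° at the saddle to 360°. Only one of the two paths over the top was calculated. At the saddle point the departure from flat about N7-C6 comes to about 20°; it is about 5° in the first minimum and about 20° in the second minimum. In the first minimum C4-O1 is 1.22 Å, at the transition state 1.20 Å, in the second minimum 1.21 Å. C4-C3 passes from 1.50 Å through 1.49 Å in the transition structure to 1.50 Å. The potential was trained to match ωB97M-V/def2-TZVPD.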